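`C[C@H:3]1[C:1](c2ccccc2)=[CH:8][CH2:4][S:6]1(=O)=O`

A methyl group sits on C3, the ring carbon bonded to sulfur S6, and a phenyl group sits on its neighbour C1. C1 is double-bonded to C8, and C8 is joined to the methylene carbon C4, which closes back onto S6. The ring is five-membered, and the sulfur carries two oxygens. The reaction as drawn is `C[C@H:3]1[C:1](c2ccccc2)=[CH:8][CH2:4][S:6]1(=O)=O>>C/[CH:3]=[C:1](/c1ccccc1)[CH:8]=[CH2:4].O=[S:6]=O`. C3-S6 and C4-S6 break, C3-C1 and C8-C4 rise to double bonds, and C1-C8 drops to a single bond.

As drawn, from left to right, this step is a cheletropic loss of sulfur dioxide from a 3-sulfolene to a diene.

From these structures the forecaster pictured one motion in which both carbon-sulfur bonds go. It reasoned that the transition state would carry a large share of both cleavages. The methyl group on C3 should weaken C3-S6. The phenyl group on C1 should join a longer conjugated system at the transition state, and that should ease the barrier. For the end of the path, losing two carbon-sulfur bonds and splitting one molecule into two should cost energy. The forecaster reasoned that the conjugated diene and the strong sulfur-oxygen bonds of free sulfur dioxide would repay only part of that. Phenyl conjugation and alkyl substitution on the diene should soften the cost. The forecaster concluded that the reaction would still be uphill in electronic energy.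

For the numbers, the level is ωB97M-V/def2-TZVP//B3LYP-D3(BJ)/def2-SVP in the gas phase and the energies are given in electronic energy, unless something else is named; a barrier is counted from the minimum at the reactant end of the path. The climb to the saddle point comes to a barrier of 38.6 kcal/mol in electronic energy above the minimum at the reactant end of the path at ωB97M-V/def2-TZVP//B3LYP-D3(BJ)/def2-SVP in the gas phase. The blind forecast of 30.0 kcal/mol for the barrier in electronic energy above the minimum at the reactant end of the path at ωB97M-V/def2-TZVP//B3LYP-D3(BJ)/def2-SVP in the gas phase lies 8.6 kcal/mol under the calculated value.

One saddle point can be quoted as several numbers, and each of them is correct. Next in line is a barrier of 36.5 kcal/mol in electronic energy with zero-point energy above the minimum at the reactant end of the path at ωB97M-V/def2-TZVP//B3LYP-D3(BJ)/def2-SVP in the gas phase. Then comes a barrier of 36.8 kcal/mol in enthalpy above the minimum at the reactant end of the path at ωB97M-V/def2-TZVP//B3LYP-D3(BJ)/def2-SVP in the gas phase. Free energy enters with a barrier of 36.1 kcal/mol in free energy (harmonic, 1 atm) above the minimum at the reactant end of the path at ωB97M-V/def2-TZVP//B3LYP-D3(BJ)/def2-SVP in the gas phase. Handling the low modes after Grimme gives a barrier of 36.0 kcal/mol in free energy (low modes after Grimme, 1 atm) above the minimum at the reactant end of the path at ωB97M-V/def2-TZVP//B3LYP-D3(BJ)/def2-SVP in the gas phase.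

A standard state is the reference pressure or concentration to which every species in a free energy is referred. Changing it gives a barrier of 36.1 kcal/mol in free energy (harmonic, 1 M) above the minimum at the reactant end of the path at ωB97M-V/def2-TZVP//B3LYP-D3(BJ)/def2-SVP in the gas phase. The final entry, with both changes in place, is a barrier of 36.0 kcal/mol in free energy (low modes after Grimme, 1 M) above the minimum at the reactant end of the path at ωB97M-V/def2-TZVP//B3LYP-D3(BJ)/def2-SVP in the gas phase.

Where the step leads comes last. The calculation reports a 3.1 kcal/mol reaction energy in electronic energy between the minima at the two ends of the path at B3LYP-D3(BJ)/def2-SVP in the gas phase. It also reports a 16.5 kcal/mol reaction energy in electronic energy between the minima at the two ends of the path at ωB97M-V/def2-TZVP//B3LYP-D3(BJ)/def2-SVP in the gas phase. The blind forecast of 12.0 kcal/mol for the reaction energy in electronic energy between the minima at the two ends of the path at ωB97M-V/def2-TZVP//B3LYP-D3(BJ)/def2-SVP in the gas phase lies 4.5 kcal/mol under the calculated value.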